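On the diazo side, `CC(=O)[CH:8]=[N+:6]=[N-:5]`, C8 carries one hydrogen and an acetyl group. The carbonyl carbon of that acetyl group sits directly on C8, and its methyl group lies one atom further out. C8 is double-bonded to N6, the middle nitrogen of the chain, drawn with the positive charge. N5 stands at the end of the chain, drawn with the negative charge, and bears no substituent. On the other partner, `COC[C:1](C)=[CH2:2]`, C1 carries a methyl group and a methoxymethyl group, and C2 is a plain methylene end with two hydrogens. The double bond joins C1 to C2. The ether oxygen is attached to the methylene of the methoxymethyl group, so one carbon separates it from C1.

Now the reaction itself. Two bonds form: C8-C2 closes between the diazo carbon and the methylene end, and N5-C1 closes between the terminal nitrogen and the carbon with the two substituents. C8-N6 drops to a single bond, and C2-C1 drops to a single bond. No bond breaks as drawn. The two nitrogens are drawn double-bonded on both sides of the arrow, and their formal charges are gone in the product.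

The product is `COC[C@:1]1(C)[N:5]=[N:6][C@@H:8](C(C)=O)[CH2:2]1`, a neutral five-membered ring. Going round it: C1, N5, N6, C8, C2, and back to C1. C2 is now the ring methylene, between C1 and C8. C1 keeps its methyl and methoxymethyl groups and has N5 and C2 as ring neighbours, so it is a quaternary carbon. C8 keeps its hydrogen and acetyl group and has N6 and C2 as ring neighbours. Both C1 and C8 are drawn as stereocentres. The ketone and the ether carry over unchanged.

For this reaction's class there is a card, counted over 55 reactions that we computed ourselves; as drawn, each is a 1,3-dipolar cycloaddition of a diazo compound to an alkene, and each has a path that joins its two ends; all of them are computed here along the path that bonds the substituted carbon of the alkene to the nitrogen end of the dipole, pair a diazo compound with a 1,1-disubstituted alkene, and vary in the group on the diazo carbon and in the second group on the carbon that bears a methyl group. Energies are electronic energies at ωB97M-V/def2-TZVP//B3LYP-D3(BJ)/def2-SVP in the gas phase; a barrier counts from the separated molecules. On the card the middle eight tenths of the barriers run from 11.4 kcal/mol to 22.4 kcal/mol, around a median of 16.9 kcal/mol. As an estimate for a member left out, the median of the others has a mean absolute error of 3.8 kcal/mol; for 31% of the members it lies within two kcal/mol. Made without this reaction, the estimate is 16.7 kcal/mol. Its calculated barrier is 19.3 kcal/mol. That lies inside the span of the card's middle eight tenths. The estimate is 2.6 kcal/mol too low; this miss is smaller than the card's mean error, 3.8 kcal/mol. At the saddle point, for C8-C2 eight of ten of the card's reactions have 2.11 Å to 2.24 Å, the card estimates 2.19 Å, and the calculation gives 2.21 Å; for N5-C1 eight of ten of the card's reactions have 2.21 Å to 2.47 Å, the card estimates 2.33 Å, and the calculation gives 2.22 Å. As judged by how far its bonds have changed, the saddle point is early.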